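Notes on one ring closure, for later use. The forecaster could see the drawn structures, the bonds that change, the level, the medium and what was being asked. It could see no number from the calculation, neither an energy nor a length.

The step as drawn: `c12c(c(Oc3ncc(C(=O)N(C)C)nc3)cc(C(=O)N(C[CH:3]=[CH2:5])c3ncc(CC)[n:9][c:7]3)c1)cc(o2)C>>O(c1cnc(cn1)C(=O)N(C)C)c1c2cc(C)oc2cc(C(=O)N2C[CH:3][CH2:5][c:7]3[n:9]c(cnc32)CC)c1`. In kind, the step is an attack of an aryl radical on an allyl group that makes a six-membered ring. Reading the labels: C7 is the ring carbon bonded to N9, and it carries the unpaired electron in the reactant. C3 and C5 are the alkene carbons of the allyl group on the amide nitrogen, with C5 at the terminus. In the product C5-C7 forms, C5-C3 drops to a single bond, and the unpaired electron sits on C3 inside the new ring.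

The forecaster reasoned that a sigma radical at C7 would be very reactive. It thought the electron-poor pyrazine and the neighbouring N9 would make that radical more electrophilic still. It expected a strongly exothermic step, since a strong carbon-carbon sigma bond would replace a pi bond. The transition state should therefore be early, with a long forming bond. The forecaster argued that the tether would have to bring C5 into the plane of the radical orbital. It reasoned that the partial double-bond character at the amide nitrogen would stiffen the chain. That cost should put the barrier above the value expected for a plain aryl radical adding to an alkene.

Turning to the calculation. The measure is gas-phase electronic energy, from the starting minimum. The source of both energies and geometries is OrbMol v2, which is a neural network potential.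

The ring closure comes with a barrier of 8.1 kcal/mol, and the blind forecast of 8.0 kcal/mol for the barrier came out 0.1 kcal/mol too low. On the energy balance, the step shows a -34.6 kcal/mol reaction energy, from one end of the path to the other. The path began from a single starting conformer.

Now the geometry, one bond at a time. For the alkene bond, the three pictures show C5-C3 at 1.32 Å in the path's first minimum, a C5-C3 distance of 1.35 Å at the saddle point and a C5-C3 distance of 1.49 Å in the path's last minimum. The ring bond beside the radical carbon shows N9-C7 measuring 1.26 Å at the start of the path, an N9-C7 distance of 1.28 Å at the transition state and an N9-C7 distance of 1.32 Å at the path's end. The new bond itself has C5-C7 of length 1.50 Å in the path's last minimum. Next comes a C5-C7 distance of 2.27 Å in the transition structure, and the forecast of 2.30 Å for C5-C7 was 0.03 Å too long. The potential mimics ωB97M-V with def2-TZVPD.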